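In `[cH:3]1[cH:5][n:10][n:1][cH:8][n:6]1` each ring carbon, C3, C5 and C8, carries one hydrogen and no other group, and the three remaining ring atoms are the nitrogens N1, N6 and N10. In `CC[C:9](C)=[CH2:2]` the doubly bonded pair is C2 and C9: C2 is a methylene end with two hydrogens, and C9 carries a methyl group and an ethyl group and no hydrogen. The step as drawn is `[cH:3]1[cH:5][n:10][n:1][cH:8][n:6]1.CC[C:9](C)=[CH2:2]>>CC[C@@:9]1(C)[C@H:8]2[N:1]=[N:10][C@H:5]([CH:3]=[N:6]2)[CH2:2]1`. The step drawn here, read from left to right, is a Diels-Alder reaction of an azine with an alkene.

Which ring atoms take up the alkene? They are C5 and C8, linked through N10 and N1 on one side of the ring and through C3 and N6 on the other. C5 stands between N10 and C3, so it has one nitrogen and one carbon as ring neighbours. C8 stands between N1 and N6, so both of its ring neighbours are nitrogens.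

Which end of the alkene goes to which ring atom? Two bonds form, C5-C2 and C8-C9. The methylene end C2 thus joins C5, the carbon next to C3. C9, with its methyl and ethyl groups, joins C8, the carbon between the two nitrogens.

What happens to the bonds already present? None of them is lost. C2-C9 drops to a single bond. In the ring, C5-N10, N1-C8, C3-C5 and C8-N6 each drop to a single bond, while N10-N1 rises to a double bond and C3-N6 rises to a double bond.

What stands at the end of the step? The product is `CC[C@@:9]1(C)[C@H:8]2[N:1]=[N:10][C@H:5]([CH:3]=[N:6]2)[CH2:2]1`, and it holds every atom of both partners. C5 and C8 each keep their hydrogen and are now linked by three bridges: N10 and N1, C3 and N6, C2 and C9. C5 is bonded to its hydrogen, N10, C3 and C2. C8 is bonded to its hydrogen, N1, N6 and C9. C9 now carries four carbons: the methyl group, the ethyl group, C2 and C8. C2 is a methylene group between C5 and C9.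

How far have C5-C2 and C8-C9 come at the saddle point of this path, and where does that stand among steps of the same class?

How far a bond has come means the share that it has made of its change in Wiberg bond order between the path's two ends; energies are electronic, at B3LYP-D3(BJ)/def2-SVP, in the gas phase, counted from the complex of the two partners. The step has a barrier of 23.0 kcal/mol and a reaction energy of -7.2 kcal/mol. At the saddle point C5-C2 measures 2.08 Å (bond order 0.45) and C8-C9 measures 2.21 Å (bond order 0.35). There the two forming bonds have come 43% of their way on the mean; in its class, 210 steps computed alike, the median is 42% and eight of ten lie between 39% and 44%: this step lies at the upper edge of that span, within a point of its end. Halved at the median of their reaction energies, -7.0 kcal/mol, these steps show a median of 41% at the saddle points of the more downhill half and of 43% in the other half: in this class the bonds have come less far at the saddle points of the more downhill steps; this step is of the more downhill half. Its class beside two others computed alike, in the order of their median reaction energies; each gives that median and the median of how far the bonds have come at the saddle points: 410 steps of the kind a 1,3-dipolar cycloaddition of a nitrile sulfide to an alkene: -33.6 kcal/mol, 27%; 251 steps of the kind a [2+2] cycloaddition of two ketenes to a 4-alkylidene beta-lactone (the diketene type): -30.8 kcal/mol, 33%; this step's own class, 210 steps: -7.0 kcal/mol, 42%. In this step's class the bonds have come within 3 points of the class's median in eight of ten or more of the steps: so much to allow for on a next step of the class; less far the more downhill that next step is. With the geometries unchanged, a better level, ωB97M-V/def2-TZVP, gives this step a reaction energy of -12.9 kcal/mol. At ωB97M-V/def2-TZVP the median reaction energy for this step's class would be about -13 kcal/mol in place of -7.0 kcal/mol. At ωB97M-V/def2-TZVP the median reaction energy for the 1,3-dipolar cycloaddition of a nitrile sulfide to an alkene would be about -44 kcal/mol in place of -33.6 kcal/mol.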